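What happens to this substituted ring, bond by bond, and how much does its barrier depend on the way it is calculated?

Start with the groups in the reaction as drawn, `C[C:6]1=[C:2](c2ccc([N+](=O)[O-])cc2)[CH2:5][CH:3]=[CH:11][CH2:10]1>>C[c:6]1[c:2](-c2ccc([N+](=O)[O-])cc2)[cH:5][cH:3][cH:11][cH:10]1.[H][H]`. In the reactant a methyl group stands on C6 and a phenyl ring carrying a nitro group at its para position stands on C2, and these two ring carbons share the double bond C2-C6. The other double bond of the six-membered ring is C11-C3, and each of its two carbons bears one hydrogen. C5 and C10 are the two methylene carbons, opposite each other across the ring. C5 lies next to C2 and C3, and C10 lies next to C6 and C11. Each methylene carbon therefore has a doubly bonded carbon on either side, and it carries nothing but its two hydrogens.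

The step drawn here, read from left to right, is a loss of dihydrogen from a cyclohexa-1,4-diene to an arene.

Now take the bonds one kind at a time. The hydrogens that leave are H5 on C5 and H10 on C10, and each of these carbons keeps its other hydrogen. Two bonds break, H5-C5 and C10-H10, and one new bond forms, H5-H10, between the two departing hydrogens. The four ring bonds at the methylene carbons, C5-C2, C5-C3, C6-C10 and C10-C11, are single as drawn in the reactant, and they gain double-bond character. The two drawn double bonds, C2-C6 and C11-C3, lose double-bond character. What is new in the product is the benzene ring, in which C5 and C10 each bear one hydrogen, while the methyl group and the nitrophenyl ring stand on the neighbouring carbons C6 and C2.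

On geometries from B3LYP-D3(BJ)/def2-SVP throughout: electronic energies in the gas phase, with barriers from the reactant at its lowest located minimum.

The barrier of this step: 47.9 kcal/mol at B3LYP/def2-SVP; 45.6 kcal/mol at B3LYP-D3(BJ)/def2-SVP; the move, -2.3 kcal/mol.

Of its class 73 steps are computed alike: for them that move has a median of -2.3 kcal/mol, and eight of ten lie between -2.5 kcal/mol and -1.8 kcal/mol: this step lies inside that span.

What to allow for on a next step of this class computed alike: 0.5 kcal/mol around the barrier at B3LYP/def2-SVP with the class's median added, as in eight of ten or more of these steps.

For this step the sum is 45.6 kcal/mol and the barrier at B3LYP-D3(BJ)/def2-SVP 45.6 kcal/mol: 0.0 kcal/mol apart, within the allowance.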